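Here is the step on the board: `C1C[N+:8]([O-:4])=[CH:6]C1.C/[CH:2]=[CH:5]/C(F)(F)F>>C[C@@H:2]1[O:4][N:8]2CCC[C@@H:6]2[C@H:5]1C(F)(F)F`. Two bonds have to be made, C6-C5 and O4-C2. None has to be broken outright, and yet the drawing changes in two further places: C6-N8 drops to a single bond, and C5-C2 drops to a single bond. As drawn, from left to right, this step is a 1,3-dipolar cycloaddition of a nitrone to an alkene.

Let us read the partners one at a time. In `C1C[N+:8]([O-:4])=[CH:6]C1` we have a ring of five atoms that holds N8, with a double bond from N8 to C6 and with O4 on N8; the formal charges are plus on N8 and minus on O4. In `C/[CH:2]=[CH:5]/C(F)(F)F` the double bond joins C2, which carries a methyl group and a hydrogen, to C5, which carries the trifluoromethyl group and a hydrogen.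

Now the other side of the arrow, `C[C@@H:2]1[O:4][N:8]2CCC[C@@H:6]2[C@H:5]1C(F)(F)F`. C6 is bonded to C5, O4 is bonded to C2, and a new ring of five atoms runs through O4, N8, C6, C5 and C2. The two rings share N8 and C6. The methyl group stays on C2 and the trifluoromethyl group stays on C5, and C2, C5 and C6 are stereocentres as drawn. The path we follow is endo, with the methyl group as the reference group.

Two conventions go up in the corner of the board. Throughout, unless the sentence names something else, read every energy as electronic energy at B3LYP-D3(BJ)/def2-SVP in the gas phase and every barrier as measured from the complex of the two partners. Likewise, by bond order is meant the Wiberg bond order in the IAO basis.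

We take the pairs C6-C5 and O4-C2 along the calculated path: at 2% of the stretch of the path in which the bonds change, the electronic energy at B3LYP-D3(BJ)/def2-SVP in the gas phase is 5.4 kcal/mol above the complex of the two partners, with C6-C5 at 2.79 Å (bond order 0.04), O4-C2 at 2.57 Å (0.06).

Where on this stretch does the transition state lie? The transition state is reached at 53% of the stretch of the path in which the bonds change.

How high is that climb? In the calculation it is a 15.7 kcal/mol barrier in electronic energy above the complex of the two partners at B3LYP-D3(BJ)/def2-SVP in the gas phase. Beside it we write an 18.2 kcal/mol barrier in electronic energy above the complex of the two partners at ωB97M-V/def2-TZVP//B3LYP-D3(BJ)/def2-SVP in the gas phase.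

How far have the new bonds come there? The two forming bonds have made 40% of their change in bond order at the transition state, on average: by that measure (under 40% early, over 60% late) it is central; where it lies on the way, in per cent of the stretch, is another measure.

And do C6-C5 and O4-C2 change together or one after the other? Along the path O4-C2 and C6-C5 change together. Along the path the bonds change in one stage.

Does one of the two stand further along at the transition state? O4-C2 and C6-C5 are about equally far along at the transition state. At that saddle point we read C6-C5 and O4-C2 once more: at 53% of the stretch of the path in which the bonds change, the electronic energy at B3LYP-D3(BJ)/def2-SVP in the gas phase is 15.7 kcal/mol above the complex of the two partners, with C6-C5 at 2.20 Å (bond order 0.38), O4-C2 at 2.01 Å (0.41).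

The path goes on beyond the point at 53% of that stretch: the energy there is still 36.9 kcal/mol above the minimum at the product end of the path. End to end, the calculation gives a -21.2 kcal/mol reaction energy in electronic energy between the minima at the two ends of the path at B3LYP-D3(BJ)/def2-SVP in the gas phase.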